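`FC(F)(F)c1ccc([C:8]([CH:1]=[CH2:7])=[N+:9]=[N-:6])cc1`

Notes on the bonds: C7-N6 has to be made, and no bond has to be broken outright in `FC(F)(F)c1ccc([C:8]([CH:1]=[CH2:7])=[N+:9]=[N-:6])cc1>>FC(F)(F)c1ccc([C:8]2=[CH:1][CH2:7][N:6]=[N:9]2)cc1`.

As drawn, from left to right, this step is a 1,5-electrocyclisation of a vinyldiazo compound to a 3H-pyrazole.

Left side: one open-chain molecule built around C8, a carbon with no hydrogen on it. C8 carries three groups: a benzene ring with a trifluoromethyl group in the para position, a vinyl group, and the diazo group. In the vinyl group, C1 has one hydrogen and a double bond to C7, the methylene end. In the diazo group, C8 is doubly bonded to N9 and N9 is doubly bonded to N6, with a formal positive charge on N9 and a formal negative charge on N6. Written as a chain, the atoms run C7, C1, C8, N9, N6, and the two reacting atoms are its two ends. C7 bears two hydrogens. N6 is the terminal nitrogen and bears no substituent.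

Right side: one neutral molecule with a new five-membered ring attached to the benzene ring. Its ring atoms run C8, C1, C7, N6, N9, and N9 is bonded back to C8. C7-N6 is the new bond that closes the ring. C1-C8 rises to a double bond. C7-C1 drops to a single bond. The link between C8 and N9, double on the left, is single on the right. C7 ends up as a ring methylene between C1 and N6.

Electronic energies in the gas phase are used throughout; a reaction energy is the difference between the reactant and the product, each at its lowest located minimum; the geometries come from B3LYP-D3(BJ)/def2-SVP and stay the same at both levels.

The reaction energy of this step is -8.1 kcal/mol at B3LYP-D3(BJ)/def2-SVP, -14.9 kcal/mol at ωB97M-V/def2-TZVP: the reaction energy shifts by -6.8 kcal/mol.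

In this class, with 97 steps counted, the median shift is -6.7 kcal/mol, with eight of ten between -7.8 kcal/mol and -5.7 kcal/mol; this step, one of those counted, lies inside that span.

With a further step of this class in hand, the estimate of the reaction energy at ωB97M-V/def2-TZVP is the value at B3LYP-D3(BJ)/def2-SVP less 6.7 kcal/mol, give or take 1.1 kcal/mol (how far that span reaches from its median); the margin is on the shift between the two levels alone, not on how accurate either level is.

Worked on this step, -8.1 kcal/mol less 6.7 kcal/mol makes -14.8 kcal/mol; at ωB97M-V/def2-TZVP the calculation gives -14.9 kcal/mol; the two values lie 0.1 kcal/mol apart, inside the margin.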